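`N#Cc1ccc([C:9](/[CH:8]=[CH:7]\[CH:4]=[CH2:5])=[O:1])cc1`

A para-cyanophenyl group sits on the carbonyl carbon C9 of the ketone on the left of `N#Cc1ccc([C:9](/[CH:8]=[CH:7]\[CH:4]=[CH2:5])=[O:1])cc1>>N#Cc1ccc([C:9]2=[CH:8][CH:7]=[CH:4][CH2:5][O:1]2)cc1`. The step drawn here, read from left to right, is a 6 pi electrocyclic ring closure. Besides the aryl group, C9 carries the carbonyl oxygen O1 and the vinylic carbon C8. From C8 an unbranched carbon chain runs on through C7 and C4 to C5: C8, C7 and C4 each bear one hydrogen, and C5 is a methylene end with two hydrogens. The six atoms O1, C9, C8, C7, C4 and C5 thus form an open chain of three double bonds alternating with two single bonds. The double bonds are C9-O1, C7-C8 and C5-C4; the single bonds are C8-C9 and C4-C7. Across the C7-C8 double bond, C9 and C4 are drawn cis to each other. The two ends of the chain, O1 and C5, are the atoms that become joined: C5-O1 forms as the one new bond. C9-O1 drops to a single bond, and so do C7-C8 and C5-C4. C8-C9 rises to a double bond, and C4-C7 does likewise. No hydrogen changes its atom, and the aryl group and its cyano group take part in none of the drawn bond changes. The product is a six-membered ring of five carbon atoms and one oxygen, in which O1 is an ether oxygen between the methylene carbon C5 and C9, and C9 bears the para-cyanophenyl group as a vinylic carbon of the ring. Gas phase, electronic energies, barriers from the reactant at its lowest located minimum; the geometries come from B3LYP-D3(BJ)/def2-SVP. 20.9 kcal/mol at B3LYP-D3(BJ)/def2-SVP, 21.1 kcal/mol at B3LYP-D3(BJ)/def2-TZVP: this step's barrier moves by +0.2 kcal/mol between the two. For that change the class's median is +0.6 kcal/mol over 171 steps computed alike; eight of ten lie between +0.1 kcal/mol and +1.0 kcal/mol; this step lies inside that span. A next step of this class computed alike: its barrier at B3LYP-D3(BJ)/def2-SVP plus the class's median, give or take 0.5 kcal/mol, is what to expect at B3LYP-D3(BJ)/def2-TZVP: it held in eight of ten or more of these steps. This step's own sum, 21.5 kcal/mol, misses its barrier at B3LYP-D3(BJ)/def2-TZVP by 0.4 kcal/mol: within the allowance.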